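What can be read off the drawings comes before anything else. The methyl member pairs the diene `[CH2:6]=[CH:8]/[CH:9]=[CH:3]/C` with the quinone `O=C1C=CC(=O)[C:4](Cl)=[CH:5]1`. The fluoro member has the same quinone and the diene `[CH2:6]=[CH:8]/[CH:9]=[CH:3]/F`. The one group that differs sits on C3, directly on an atom that gains a bond: C3-C5 forms. At the other diene end, the methylene carbon C6 bonds to C4, the quinone carbon that carries the chlorine: C6-C4 forms. In both members the reacting atoms form a ring of six atoms at the transition state, on an endo path.

What might a change on C3 be expected to do? The forecaster reasoned that the outcome would depend mainly on how each group shifts the electron richness of the diene. It expected the methyl group to raise the filled diene orbital that mixes with the empty quinone orbital. It judged that the inductive pull of fluorine would lower that orbital, despite some donation from its lone pairs. The forecaster concluded that the methyl member should have the lower barrier, and it guessed a size for the gap.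

Energies are given in electronic energy at ωB97M-V/def2-TZVP//B3LYP-D3(BJ)/def2-SVP in the gas phase, unless something else is named, and a barrier is counted from the separated molecules. The order of the two members: the blind forecast that the methyl member would have the lower barrier holds: the barrier in electronic energy above the separated molecules at ωB97M-V/def2-TZVP//B3LYP-D3(BJ)/def2-SVP in the gas phase for the fluoro member, 15.6 kcal/mol, is higher than that for the methyl member, 13.2 kcal/mol. How wide is the gap between them? The barrier in electronic energy above the separated molecules at ωB97M-V/def2-TZVP//B3LYP-D3(BJ)/def2-SVP in the gas phase of the fluoro member lies 2.4 kcal/mol above that of the methyl member. The blind forecast of 2.0 kcal/mol for the gap by which the methyl member would lie below the other, both barriers taken in electronic energy above the separated molecules at ωB97M-V/def2-TZVP//B3LYP-D3(BJ)/def2-SVP in the gas phase, came out 0.4 kcal/mol too small, which counts as a hit.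

What has to be known next is the state of each new bond at the transition state. By bond order is meant the Wiberg bond order in the IAO basis, by charge the IAO charge, at B3LYP-D3(BJ)/def2-SVP. The group sits on C3, and the bond to ask about is C3-C5, with C6-C4 beside it. How far has each come in the methyl member? C3-C5 and C6-C4 are about equally far along at the transition state of the methyl member. And in the fluoro member? At the transition state of the fluoro member, C3-C5 and C6-C4 are about equally far along. Where on the path do the two transition states stand? The transition state is early in both members. Do the shares of bond order, or the charges on the reacting carbons, separate the members? The two members are about the same in the share of its change in bond order that C6-C4 has made, the share of its change in bond order that C3-C5 has made, the charge on C6, the charge on C4 and the charge on C5, all at the transition state. One atom is still open, the carbon that carries the group. The charge on C3 at the transition state of the fluoro member, 0.20 e, is more positive than that at the transition state of the methyl member, -0.06 e.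

Where does the step end? The reaction energy in electronic energy between the separate, relaxed molecules of the two sides at ωB97M-V/def2-TZVP//B3LYP-D3(BJ)/def2-SVP in the gas phase for the fluoro member, -45.7 kcal/mol, is lower than that for the methyl member, -42.6 kcal/mol. And what of the barriers at the level that supplied the geometries? The barrier in electronic energy above the separated molecules at B3LYP-D3(BJ)/def2-SVP in the gas phase for the fluoro member, 8.8 kcal/mol, is higher than that for the methyl member, 6.4 kcal/mol.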